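`[CH:3]#[N+:8][O-:5].CCN(C)[C:1]#[N:6]>>CCN(C)[c:1]1[o:5][n:8][cH:3][n:6]1`

`Cl[C:3]#[N+:8][O-:5].CCN(C)[C:1]#[N:6]>>CCN(C)[c:1]1[o:5][n:8][c:3](Cl)[n:6]1`

Read from left to right, both reactions drawn here are of one class: each is a 1,3-dipolar cycloaddition of a nitrile oxide to a cyano group.

Start with what stays the same. Both reactions use one cyano compound: a nitrogen carrying an ethyl group and a methyl group, with the cyano group attached to it through C1, and C1 triple-bonded to N6. The other partner in both is a nitrile oxide with a three-atom backbone: C3 triple-bonded to N8, and N8 singly bonded to O5. N8 carries the positive formal charge and O5 the negative one.

One group differs, and it sits directly on a reacting atom. In the hydrogen member C3 bears a hydrogen atom; in the chloro member C3 bears a chlorine atom. C3 is an atom that takes on a new bond.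

In both members two new bonds form: C3-N6 and O5-C1. No bond breaks in the drawing; the triple bonds C3-N8 and N6-C1 each drop to a double bond. The two partners close up into an oxadiazole, a ring of five atoms running C1, O5, N8, C3, N6, and the formal charges are gone. Each product has the ethyl and methyl amino group on C1 and keeps its own group on C3.

For either member a barrier is the height above the separated molecules; the barriers are given at B3LYP-D3(BJ)/def2-SVP, in the gas phase, all of them; which barrier is the lower is said only for gaps over 1.0 kcal/mol; the geometries come from B3LYP-D3(BJ)/def2-SVP for both kinds of energy, the harmonic frequencies from the same level; a free energy here means 298.15 K and an ideal gas at 1 atm for every molecule; two freely moving molecules have become one body at the saddle point, which trades translation and rotation for vibration, and the free energy counts this trade where the electronic energy does not.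

The barriers in electronic energy are 9.5 kcal/mol for the hydrogen member and 5.0 kcal/mol for the chloro member; the gap is 4.5 kcal/mol, and the lower barrier is the chloro member's.

In free energy one finds a barrier of 21.4 kcal/mol for the hydrogen member and of 18.4 kcal/mol for the chloro member: the two lie 3.0 kcal/mol apart, and the chloro member has the lower barrier.

From electronic energy to free energy the hydrogen member's barrier moves by +11.9 kcal/mol and the chloro member's by +13.4 kcal/mol; the gap, the chloro member's barrier less the hydrogen member's, goes from -4.5 kcal/mol to -3.0 kcal/mol: a move of 1.5 kcal/mol.

Across 60 counted pairs of 45 reactions in this class, the sizes of the moves have these medians: 12.4 kcal/mol for a barrier, 0.7 kcal/mol for a gap; for eight of ten gaps the move is 1.2 kcal/mol or less; taken over the 44 pairs whose gap is called in electronic energy: the same order in free energy in 36, the other order in none, too close to call in 8; the class's count takes in this pair too.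

Turning to a further pair of the class, the estimate of the gap in free energy is the gap in electronic energy, to within 1.2 kcal/mol in eight cases of ten; against a gap's 0.7 kcal/mol, a barrier's own median move is 12.4 kcal/mol: twice as much or more; none of these numbers says how accurate the harmonic treatment is.

Here the gap moves by 1.5 kcal/mol, which is beyond the allowance of 1.2 kcal/mol; the order of the two holds, with the chloro member the lower in electronic energy as in free energy.

How often such an estimate holds was counted on some computed cases of the class; for further cases it may hold less often.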